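The forecaster in this case worked from the drawn structures alone, together with the bonds that change, the level and the medium; the energies, lengths and charges of the calculation stayed out of its sight. The step before it is `Cl[C:9]([CH:7]=[CH2:3])=[CH2:2].c1cc(C[CH:5]=[O:6])co1>>Cl[C:9]1=[CH:7][CH2:3][O:6][C@@H:5](Cc2ccoc2)[CH2:2]1`. As drawn, from left to right, this step is a hetero-Diels-Alder reaction of a diene with a heterodienophile. Partner A is `[CH2:3]=[CH:7][C:9](=[CH2:2])Cl`, which bears C2, C3, C7 and C9, and partner B is `[O:6]=[CH:5]Cc1ccoc1`, which bears C5 and O6.

The drawing can be read in order. Partner A carries a chlorine atom on C9, and C9 stands between a double bond to C2 and a single bond to C7. C7 in turn is double-bonded to C3, and the ends of this four-carbon chain are C2 and C3. Partner B is an aldehyde: C5 is double-bonded to O6 and bears a methylene group that links it to a furan ring. C2-C5 forms and C3-O6 forms, so a six-membered ring closes that holds C2, C9, C7, C3, O6 and C5. In that ring C9-C7 rises to a double bond, while C2-C9, C7-C3 and C5-O6 each drop to a single bond. The chlorine atom stays on C9, and the furan-bearing group stays on C5.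

From these structures the forecaster reasoned that a carbonyl group would be a poor partner for an unactivated diene. It reasoned that a strong carbon-oxygen double bond would give way to a weak new carbon-oxygen bond. It concluded that the gain in the step would be modest. The barrier should therefore stand above that of an all-carbon cycloaddition. The forecaster pictured C2 as an electron-rich diene terminus and C5 as an electrophilic carbonyl carbon. C2-C5 should form first and should be fairly advanced at the transition state, and C3-O6 should stay much longer. The forecaster reasoned that oxygen would act as a nucleophile late in the step. The forecaster concluded that the transition state would be central because the carbon-carbon bond would already be substantially developed.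

The path in the calculation is the endo one, and at its transition state the reacting atoms form a ring of six atoms. Along the path the bonds change in one stage, and the saddle point carries a single imaginary frequency of 551i cm-1. The new carbon-carbon bond appears in the optimised structure as C2-C5 at 2.06 Å at the transition state. The forecast of 2.10 Å for C2-C5 was 0.04 Å too long, which counts as a hit. On the oxygen side the structure has C3-O6 at 2.01 Å. The forecast of 2.50 Å for C3-O6 was 0.49 Å too long. The finished ring has C2-C5 at 1.54 Å at the product end of the path and C3-O6 at 1.41 Å.

In what comes next, charges are IAO charges and bond orders are Wiberg bond orders in the IAO basis, at B3LYP-D3(BJ)/def2-SVP. The four-carbon unit carries C9-C7 with a bond order of 1.38 at the transition state, C2-C9 with a bond order of 1.40 and C7-C3 with a bond order of 1.48. The aldehyde unit has C5-O6 with a bond order of 1.44. C2-C5 stands at 46% of its change in bond order, and C3-O6 stands at 36% of its change in bond order. The two forming bonds have made 41% of their change in bond order on average, with a synchronicity of 0.88 at the transition state. The blind forecast that the transition state would be central holds: the saddle point is central. Between the two molecules, partner A has given up 0.17 e of charge at the transition state, and partner B has taken up 0.17 e of charge at the transition state.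

Turning to energies, energies are given in electronic energy at ωB97M-V/def2-TZVP//B3LYP-D3(BJ)/def2-SVP in the gas phase and a barrier is counted from the separated molecules, unless something else is named. For the frontier orbitals, the gap from the HOMO of partner B to the LUMO of partner A at B3LYP-D3(BJ)/def2-SVP, 5.3 eV, is smaller than the gap from the HOMO of partner A to the LUMO of partner B at B3LYP-D3(BJ)/def2-SVP, 5.8 eV. The cost of reshaping the molecules comes next: the electronic distortion energy of partner B at B3LYP-D3(BJ)/def2-SVP in the gas phase, 14.2 kcal/mol, is smaller than that of partner A, 26.2 kcal/mol. The 26.2 kcal/mol of electronic energy to distort partner A, the 14.2 kcal/mol of electronic energy to distort partner B and the electronic interaction energy of -23.5 kcal/mol between them add up to the barrier of 16.9 kcal/mol in electronic energy above the separated molecules at B3LYP-D3(BJ)/def2-SVP in the gas phase. The step as a whole comes to a reaction energy of -29.0 kcal/mol between the separate, relaxed molecules of the two sides, in electronic energy at ωB97M-V/def2-TZVP//B3LYP-D3(BJ)/def2-SVP in the gas phase. For the climb itself, the calculation gives a barrier of 23.3 kcal/mol above the separated molecules, in electronic energy at ωB97M-V/def2-TZVP//B3LYP-D3(BJ)/def2-SVP in the gas phase. The blind forecast of 27.0 kcal/mol for the barrier in electronic energy above the separated molecules at ωB97M-V/def2-TZVP//B3LYP-D3(BJ)/def2-SVP in the gas phase was 3.7 kcal/mol too high.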